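Which bonds change in the step `c1ccc([C:8](=[O:9])[N-:6][N+:2]#[C:1]c2ccccc2)cc1>>c1ccc(-[c:8]2[o:9][c:1](-c3ccccc3)[n:2][n:6]2)cc1`, between which labelled atoms, and what stands at each reacting atom?

A phenyl group sits on C1 and a second phenyl group sits on C8, the carbon that carries O9. As drawn, from left to right, this step is a ring closure of an N-acyl nitrile imine to a 1,3,4-oxadiazole.

The reactant is an open chain in which O9, C8, N6, N2 and C1 are linked in that sequence, with a phenyl group on the carbon at each side of the nitrogen pair. C8 is a carbonyl carbon: it holds O9 by a double bond, and it holds N6 and its phenyl group by single bonds. O9 is bonded to C8 alone and stands at one end of the chain. N6 bears the formal negative charge and has two neighbours, C8 and N2. N2 bears the formal positive charge and is joined to C1 by a triple bond. C1 has two neighbours, N2 and a carbon of its phenyl group, and it stands at the other end of the chain. The two formal charges sit on adjacent nitrogens, and the molecule as a whole carries no net charge.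

The one bond that forms is C1-O9, which joins the two ends of the chain, and no bond breaks. C8-O9 drops to a single bond, N6-C8 rises to a double bond, and C1-N2 drops to a double bond. The product `c1ccc(-[c:8]2[n:6][n:2][c:1](-c3ccccc3)[o:9]2)cc1` holds a new five-membered ring with one oxygen and two nitrogens, and it carries no formal charges. C1 now bears O9, N2 and its phenyl group, and C8 bears O9, N6 and its phenyl group.

Electronic energies in the gas phase, barriers from the reactant at its lowest located minimum; both levels on geometries from B3LYP-D3(BJ)/def2-SVP. At M06-2X/def2-TZVP this step's barrier is 8.4 kcal/mol, at ωB97M-V/def2-TZVP 5.1 kcal/mol: a move by -3.3 kcal/mol. The class's own record, 44 steps computed alike: a median move of -3.3 kcal/mol, eight of ten from -3.6 kcal/mol to -3.2 kcal/mol: this step lies inside that span. What to allow for on a next step of this class computed alike: 0.3 kcal/mol around the barrier at M06-2X/def2-TZVP with the class's median added, as in eight of ten or more of these steps. For this step too the sum came within the allowance: 5.1 kcal/mol, 0.0 kcal/mol from its barrier at ωB97M-V/def2-TZVP.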